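`O=[C:3]1[CH2:7]/[C:4](=C\c2ccncc2)[O:2]1`

The bonds to settle are C7-C4 and C3-O2, both in the ring of the molecule on the left of `O=[C:3]1[CH2:7]/[C:4](=C\c2ccncc2)[O:2]1>>O=[C:3]=[CH2:7].C(c1ccncc1)=[C:4]=[O:2]`.

The step drawn here, read from left to right, is a [2+2] cycloreversion of a 4-alkylidene beta-lactone to two ketenes.

One molecule stands on the left of the arrow and two on the right, and no other reagent is drawn. The starting material has one ring of four atoms, running C3, C7, C4, O2 and back to C3. C3 is the lactone carbonyl carbon: it carries a double bond to an oxygen outside the ring, and single bonds to the ring oxygen O2 and to C7. C7 is a plain methylene group, with two hydrogens beside its two ring bonds. C4 is the other neighbour of O2 and bears no hydrogen. Outside the ring, C4 has a double bond to a carbon that bears one hydrogen and a pyridine ring. That pyridine ring is attached through the carbon across from its nitrogen. O2 has just its two single bonds, to C3 and to C4.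

C7-C4 and C3-O2 share no atom. C7-C4 breaks and C3-O2 breaks, and the ring comes apart into two fragments: C3 with C7, and C4 with O2. No bond forms between atoms that were unbonded in the starting material. Inside each fragment, the bond that remains gains order: C7-C3 rises to a double bond, and O2-C4 rises to a double bond. C3 now bears two double bonds, to its carbonyl oxygen and to C7, and C7 has its two hydrogens: this is the ketene `C=C=O`. C4 now bears two double bonds, to O2 and to the carbon with the pyridine ring: this is the ketene `[O:2]=[C:4]=Cc1ccncc1`, and the former ring oxygen O2 is its ketene oxygen.

Both barriers count from the reactant at its lowest located minimum, at B3LYP-D3(BJ)/def2-SVP in the gas phase, with geometries and harmonic frequencies of that level; in this class one molecule passes through the saddle point.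

The energy that vibrations keep at absolute zero, the zero-point energy, differs between starting point and saddle point: that difference is added.

47.5 kcal/mol in electronic energy, 44.7 kcal/mol with zero-point energy: a correction of -2.8 kcal/mol.

In the 55 reactions counted for this class the median correction is -2.8 kcal/mol, four in five from -3.1 kcal/mol to -2.6 kcal/mol.

A margin of 0.3 kcal/mol around the electronic barrier less 2.8 kcal/mol took in at least four in five of these reactions: keep it for a further reaction.

47.5 kcal/mol less 2.8 kcal/mol leaves 44.7 kcal/mol; computed: 44.7 kcal/mol; the gap, 0.0 kcal/mol, lies inside the margin.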